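`COC[CH2:2][C:8](C)(C)[N+:9](=[O:1])[O-:7]`

Student: When someone quotes the barrier for this nitroalkane, which number do they mean?

Tutor: Start with the drawing. C8 carries two methyl groups and N9, the nitrogen of the nitro group. N9 bears O1 and O7, with the formal positive charge on N9 and the formal negative charge on O7. Next to C8 stands C2, a methylene carbon that holds H2 and a methoxymethyl group. The whole step is `COC[CH2:2][C:8](C)(C)[N+:9](=[O:1])[O-:7]>>COC[CH:2]=[C:8](C)C.[N:9](=[O:1])[OH:7]`. Read across the arrow: H2-O7 forms, H2-C2 breaks, C8-N9 breaks, and C2-C8 rises to a double bond.

The step drawn here, read from left to right, is a five-centre loss of nitrous acid from a nitroalkane.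

Between the two ends lies one saddle point, and it can carry several numbers, each correct for its own count. So let us ask plainly. How high is that saddle point? From which starting point is the height counted? And how far does the figure move when the method changes?

For what comes next, unless something else is named, barriers are counted from the reactant at its lowest located minimum and given in electronic energy, in the gas phase, at ωB97M-V/def2-TZVP//B3LYP-D3(BJ)/def2-SVP. On that footing the calculation finds a 46.6 kcal/mol barrier at ωB97M-V/def2-TZVP//B3LYP-D3(BJ)/def2-SVP in the gas phase, in electronic energy, above the reactant at its lowest located minimum.

Now the starting point. The left side holds a single molecule, and two zeros are in play for it. One is the reactant at its lowest located minimum, used just now. The other is the minimum at the reactant end of the path, a starting point of its own. The same saddle point has a 46.5 kcal/mol barrier at ωB97M-V/def2-TZVP//B3LYP-D3(BJ)/def2-SVP in the gas phase, in electronic energy, above the minimum at the reactant end of the path.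

Next comes the method. Keep the structures as they are and change only how their energies are evaluated. Level after level on the same structures (the saddle point and the minima on both sides, from B3LYP-D3(BJ)/def2-SVP), the barrier in electronic energy above the reactant at its lowest located minimum in the gas phase reads 43.0 kcal/mol at B3LYP-D3(BJ)/def2-SVP, 41.4 kcal/mol at B3LYP-D3(BJ)/def2-TZVP, 48.1 kcal/mol at ωB97X-D/def2-SVP and 46.6 kcal/mol at ωB97M-V/def2-TZVP.

Each of these can also be set against the level that produced the geometries. For the first comparison, from B3LYP-D3(BJ)/def2-SVP to B3LYP-D3(BJ)/def2-TZVP//B3LYP-D3(BJ)/def2-SVP the barrier, counted from the reactant at its lowest located minimum, falls by 1.6 kcal/mol; both barriers are in electronic energy in the gas phase. For the second, from B3LYP-D3(BJ)/def2-SVP to ωB97X-D/def2-SVP//B3LYP-D3(BJ)/def2-SVP the barrier, counted from the reactant at its lowest located minimum, rises by 5.1 kcal/mol; both barriers are in electronic energy in the gas phase.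

Last, look at where the step leads, to the alkene and nitrous acid on the right of the arrow. The step has a reaction energy of 13.5 kcal/mol at B3LYP-D3(BJ)/def2-SVP in the gas phase, in electronic energy, between the minima at the two ends of the path. The same path shows a reaction energy of 12.2 kcal/mol at ωB97M-V/def2-TZVP//B3LYP-D3(BJ)/def2-SVP in the gas phase, in electronic energy, between the minima at the two ends of the path.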